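The question is how high the barrier of the step below stands, how long its two forming bonds are at the transition state, and where on the path that transition state lies. The forecaster saw the structures, the bonds that change, the level, the medium and what was asked; it saw no number of the calculation. The step as drawn is `CS(=O)(=O)[N:7]=[N+:6]=[N-:5].CCOC[C:2]#[CH:4]>>CCOC[c:2]1[n:7](S(C)(=O)=O)[n:6][n:5][cH:4]1`. The step drawn here, read from left to right, is a 1,3-dipolar cycloaddition of an azide to an alkyne. Partner A is `CS(=O)(=O)[N:7]=[N+:6]=[N-:5]`, which bears N5, N6 and N7, and partner B is `[CH:4]#[C:2]COCC`, which bears C2 and C4.

Reading the drawing gives the connections. In partner A the three nitrogens form a chain, with N7 bonded to the sulfur of the sulfonyl group, N6 in the middle and N5 at the open end. In partner B, C4 is the terminal alkyne carbon with its hydrogen, and C2 carries the side chain with the ether oxygen. N7-C2 forms and N5-C4 forms. The product holds a five-membered ring of three nitrogens and two carbons.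

The forecaster reasoned that the sulfonyl group would lower the empty orbital of the azide and make it a good acceptor. It judged that the ether oxygen would exert only a mild pull from its place one carbon away from C2. The forecaster concluded that the alkyne would be a poor donor facing an activated dipole. It assigned the barrier above the weakly bound complex a figure on that pairing, which the forecaster thought would stand clear of the strongly matched cases.

The forecaster then turned to the two distances. It reasoned that N5 would carry the larger orbital coefficient and that N5 and C4 would both be open. The forecaster expected N5-C4 to be the shorter contact for that reason. It expected N7-C2 to stay the longer contact, since that bond should join the nitrogen with the sulfonyl group to the carbon with the side chain. The forecaster pictured both bonds as still long and the ring as unfinished at the transition state. It also expected the azide and the alkyne to need substantial bending by then. The forecaster concluded that the transition state would be central.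

Now the calculation. Unless something else is named, an energy here is an electronic energy at ωB97M-V/def2-TZVP on geometries from B3LYP-D3(BJ)/def2-SVP in the gas phase and a barrier is counted from the complex of the two partners. The path has a single stage, and the saddle point on it has a single imaginary frequency of 424i cm-1. The climb to that point comes out as a 23.6 kcal/mol barrier above the complex of the two partners, in electronic energy at ωB97M-V/def2-TZVP//B3LYP-D3(BJ)/def2-SVP in the gas phase. The blind forecast of 22.0 kcal/mol for the barrier in electronic energy above the complex of the two partners at ωB97M-V/def2-TZVP//B3LYP-D3(BJ)/def2-SVP in the gas phase proved 1.6 kcal/mol too low, which counts as a hit. The whole step ends with a reaction energy that comes to -60.8 kcal/mol between the minima at the two ends of the path, in electronic energy at ωB97M-V/def2-TZVP//B3LYP-D3(BJ)/def2-SVP in the gas phase.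

The geometry of the saddle point comes next. The optimised structure has an N7-C2 distance of 2.20 Å at the transition state. The forecast of 2.30 Å for N7-C2 proved 0.10 Å too long, which counts as a hit. The other new bond stands at an N5-C4 distance of 2.13 Å. The forecast of 2.15 Å for N5-C4 proved 0.02 Å too long, which counts as a hit. For comparison, the path ends with an N7-C2 distance of 1.38 Å at the product end of the path and an N5-C4 distance of 1.37 Å.

The frontier orbitals place the HOMO of partner A at -8.2 eV at B3LYP-D3(BJ)/def2-SVP and the LUMO of partner A at -2.1 eV at B3LYP-D3(BJ)/def2-SVP. Beside them stand the HOMO of partner B at -7.2 eV at B3LYP-D3(BJ)/def2-SVP and the LUMO of partner B at 0.5 eV at B3LYP-D3(BJ)/def2-SVP. The gap from the HOMO of partner A to the LUMO of partner B at B3LYP-D3(BJ)/def2-SVP, 8.8 eV, is larger than the gap from the HOMO of partner B to the LUMO of partner A at B3LYP-D3(BJ)/def2-SVP, 5.1 eV.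

The last question is how far the electrons and bonds have moved at the saddle point. By bond order is meant the Wiberg bond order in the IAO basis, by charge the IAO charge, at B3LYP-D3(BJ)/def2-SVP. Partner A has taken up 0.07 e of charge at the transition state, and partner B has given up 0.07 e of charge at the transition state. Inside the two partners the structure has a bond order of 2.14 for N6-N5 at the transition state and a bond order of 2.52 for C2-C4. Between them it has a bond order of 0.25 for N7-C2 and a bond order of 0.33 for N5-C4. N7-C2 has covered 21% of the way to its product bond order, and N5-C4 has covered 25% of the way to its product bond order. On average the two forming bonds stand at 23% of their change in bond order. The blind forecast that the transition state would be central does not hold: this is an early transition state.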